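`C[N-:3][N+:6]#[C:5]C(F)(F)F.C/[CH:4]=[CH:1]/[N+](=O)[O-]>>C[N:3]1[N:6]=[C:5](C(F)(F)F)[C@@H:4](C)[C@@H:1]1[N+](=O)[O-]`

`C[N-:3][N+:6]#[C:5]C(F)(F)F.C/[CH:4]=[CH:1]/C>>C[N:3]1[N:6]=[C:5](C(F)(F)F)[C@@H:4](C)[C@@H:1]1C`

One class holds both reactions shown: taken from left to right as drawn, either one is a 1,3-dipolar cycloaddition of a nitrile imine to an alkene.

The nitro member and the methyl member start from the same nitrile imine: a chain of N3, N6 and C5, with a methyl group on N3 and a trifluoromethyl group on C5. N3 carries a negative formal charge, N6 a positive one, and N6 is joined to C5 by a triple bond. The other molecule on the left-hand side is an alkene in both members, with a double bond between C4 and C1 and a methyl group on C4.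

Each right-hand side is a single molecule, a five-membered ring of N3, N6, C5, C4 and C1. Two new bonds close that ring: C5-C4 and N3-C1. No bond is gone outright. C4-C1 drops to a single bond, the link between N6 and C5 is drawn as a double bond, and the formal charges on N3 and N6 are gone.

The one group that changes stands on C1: a nitro group in the nitro member, a methyl group in the methyl member. On the left-hand side it sits on an alkene carbon. On the right-hand side it sits on the ring carbon bonded to N3 and C4. On both sides it stands directly on an atom whose bonds change.

Which member has the lower, that is the more negative, reaction energy is said only for differences above 1.0 kcal/mol; either member's reaction energy is a difference between the separate, relaxed molecules of the two sides: right-hand side less left-hand side; the structures of reactants and products were optimised once, at B3LYP-D3(BJ)/def2-SVP, and their harmonic frequencies come from that level too; neither the level nor the medium changes: each number is a reaction energy at B3LYP-D3(BJ)/def2-SVP in the gas phase; zero-point correction means adding, for each molecule, the energy that its harmonic vibrations keep at absolute zero. In electronic energy the reaction energy of the nitro member is -69.1 kcal/mol and that of the methyl member -71.1 kcal/mol, so that the methyl member lies 2.0 kcal/mol lower. In the zero-point-corrected energy, -64.4 kcal/mol is computed as the reaction energy of the nitro member, -66.0 kcal/mol as that of the methyl member; the two differ by 1.6 kcal/mol, with the methyl member the lower. The difference, the methyl member's reaction energy less the nitro member's, is what a formal exchange would cost or give: the methyl member's reaction forwards together with the nitro member's backwards. The shifts from electronic energy to the zero-point-corrected energy are +4.7 kcal/mol (the nitro member) and +5.1 kcal/mol (the methyl member); the difference between the two changes by 0.4 kcal/mol, from -2.0 kcal/mol to -1.6 kcal/mol. From 178 reactions of this class 149 pairs were formed and counted: by size, reaction energies shift by 5.7 kcal/mol in the median and differences change by 0.3 kcal/mol; eight in ten differences change by no more than 0.5 kcal/mol; of 101 pairs with a lower member in electronic energy, that member is still the lower in the zero-point-corrected energy in 97, the other one in none, and the call is too close in 4; this pair was itself counted. If a further pair from the class is to be judged, take the difference in the zero-point-corrected energy to be its value in electronic energy: within 0.5 kcal/mol of that value eight times out of ten; the ranking is kept in 97 of 101 ranked pairs; for a single reaction energy the median shift is 5.7 kcal/mol, two times the difference's 0.3 kcal/mol or more; what is measured is the change of the kind of energy, not the error of the harmonic treatment. Carried over unchanged, this pair's difference would be off by 0.4 kcal/mol, within the 0.5 kcal/mol allowed; the ranking is the same both times: the methyl member lies lower in electronic energy and in the zero-point-corrected energy.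

How often such an estimate holds was counted on some computed cases of the class; for further cases it may hold less often.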